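`FC(F)(F)c1ccc([C@H:1]([CH2:7][CH:4]=[CH2:5])[CH:2]=[CH2:9])cc1`

A benzene ring with a trifluoromethyl group opposite its point of attachment sits on C1. C1 also carries one hydrogen and two carbon groups: a vinyl group, with C2 double-bonded to C9, and an allyl group, attached through its methylene carbon C7, with C4 double-bonded to C5.

The step as drawn is `FC(F)(F)c1ccc([C@H:1]([CH2:7][CH:4]=[CH2:5])[CH:2]=[CH2:9])cc1>>FC(F)(F)c1ccc(/[CH:1]=[CH:2]/[CH2:9][CH2:5][CH:4]=[CH2:7])cc1`.

The two alkene ends, C5 and C9, meet: C5-C9 forms, and C7-C1 breaks. C4-C7 rises to a double bond, and so does C1-C2. C5-C4 drops to a single bond, and so does C2-C9. The step drawn here, read from left to right, is a Cope rearrangement.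

The saddle point and the minima on both sides were optimised at B3LYP-D3(BJ)/def2-SVP in the gas phase. At the saddle point the reacting atoms form a ring of six atoms, in the chair shape. Every other level here is a single point on those geometries. How high is the barrier at each level, and how far apart do the levels place it?

Unless the sentence names something else, read every energy as electronic energy at B3LYP-D3(BJ)/def2-SVP in the gas phase and every barrier as measured from the reactant at its lowest located minimum. The geometry's own level returns a 27.8 kcal/mol barrier in electronic energy above the reactant at its lowest located minimum at B3LYP-D3(BJ)/def2-SVP in the gas phase. Beside it stands a 27.2 kcal/mol barrier in electronic energy above the reactant at its lowest located minimum at B3LYP-D3(BJ)/6-31G(d)//B3LYP-D3(BJ)/def2-SVP in the gas phase. Next comes a 32.5 kcal/mol barrier in electronic energy above the reactant at its lowest located minimum at M06-2X/6-311+G(d,p)//B3LYP-D3(BJ)/def2-SVP in the gas phase. The remaining single point yields a 32.5 kcal/mol barrier in electronic energy above the reactant at its lowest located minimum at M06-2X/def2-TZVP//B3LYP-D3(BJ)/def2-SVP in the gas phase.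

What is the energy between the two ends of the step at each level? For the geometry's own level, the calculation arrives at a reaction energy that comes to -5.8 kcal/mol in electronic energy between the reactant and the product, each at its lowest located minimum at B3LYP-D3(BJ)/def2-SVP in the gas phase. The single points, taken in the order used for the barriers, begin with a reaction energy that comes to -5.9 kcal/mol in electronic energy between the reactant and the product, each at its lowest located minimum at B3LYP-D3(BJ)/6-31G(d)//B3LYP-D3(BJ)/def2-SVP in the gas phase. Next stands a reaction energy that comes to -3.7 kcal/mol in electronic energy between the reactant and the product, each at its lowest located minimum at M06-2X/6-311+G(d,p)//B3LYP-D3(BJ)/def2-SVP in the gas phase. The set closes with a reaction energy that comes to -4.5 kcal/mol in electronic energy between the reactant and the product, each at its lowest located minimum at M06-2X/def2-TZVP//B3LYP-D3(BJ)/def2-SVP in the gas phase.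

Now the gap between each single point and the geometry's own level, for the barrier alone and in the order already taken. From B3LYP-D3(BJ)/def2-SVP to B3LYP-D3(BJ)/6-31G(d)//B3LYP-D3(BJ)/def2-SVP the barrier, counted from the reactant at its lowest located minimum, moves by 0.6 kcal/mol: the two values count as about the same; both barriers are in electronic energy in the gas phase. Turning to the next single point, from B3LYP-D3(BJ)/def2-SVP to M06-2X/6-311+G(d,p)//B3LYP-D3(BJ)/def2-SVP the barrier, counted from the reactant at its lowest located minimum, rises by 4.7 kcal/mol; both barriers are in electronic energy in the gas phase. With the remaining one, from B3LYP-D3(BJ)/def2-SVP to M06-2X/def2-TZVP//B3LYP-D3(BJ)/def2-SVP the barrier, counted from the reactant at its lowest located minimum, rises by 4.7 kcal/mol; both barriers are in electronic energy in the gas phase.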